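In `FC(F)(F)[C:4]#[N+:2][O-:6].CC/[CH:5]=[CH:8]\C>>CC[C@H:5]1[O:6][N:2]=[C:4](C(F)(F)F)[C@H:8]1C` two bonds form, C4-C8 and O6-C5, and no bond breaks. C4-N2 drops to a double bond, and C8-C5 drops to a single bond.

One reactant, `FC(F)(F)[C:4]#[N+:2][O-:6]`, is trifluoroacetonitrile oxide. Its three reacting atoms lie in a chain: C4 at one end, N2 in the middle and O6 at the other end. N2 links C4 by a triple bond and O6 by a single bond. As drawn, N2 carries a formal positive charge and O6 a formal negative charge. C4 bears no hydrogen; its one substituent is the trifluoromethyl group, a carbon with three fluorine atoms.

The other reactant, `CC/[CH:5]=[CH:8]\C`, is an open-chain alkene of five carbon atoms, with its double bond between C5 and C8. Each of these two carbons bears one hydrogen and one alkyl group: a methyl group on C8 and an ethyl group on C5. The two groups are drawn on the same side of the double bond.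

The product, `CC[C@H:5]1[O:6][N:2]=[C:4](C(F)(F)F)[C@H:8]1C`, is an isoxazoline, a neutral ring of five atoms with no formal charges left. Going round the ring, the atoms run O6, N2, C4, C8, C5 and back to O6. N2 and C4 now share the one double bond of the ring, and O6 is the ring oxygen, bonded to N2 and C5. The trifluoromethyl group stays on C4, which is the ring carbon next to N2. The methyl group stays on C8, between C4 and C5. The ethyl group stays on C5, next to O6. Each of C5 and C8 keeps its hydrogen and is drawn as a stereocentre. N2 and O6 carry no substituent, and the three groups stand on three neighbouring ring carbons.

A card of this reaction's class is counted over 43 reactions that we have computed ourselves, each with a path that joins its two ends; each is, as drawn, a 1,3-dipolar cycloaddition of a nitrile oxide to an alkene; all of them pair a nitrile oxide with a (Z)-1,2-disubstituted alkene, and vary in the group on the nitrile oxide's carbon and in the (Z) group across the double bond from the methyl group; the same holds of this reaction, which is not one of them. A barrier counts from the separated molecules; all energies are electronic, at ωB97M-V/def2-TZVP//B3LYP-D3(BJ)/def2-SVP in the gas phase. From 7.0 kcal/mol to 14.9 kcal/mol run the middle eight tenths of the card's barriers; their median, 10.3 kcal/mol, is what the card estimates for this reaction. As an estimate for a member left out, the median of the others has a mean absolute error of 2.7 kcal/mol; for 37% of the members it lies within two kcal/mol. Calculated, this reaction's barrier is 10.5 kcal/mol. Against the card's middle eight tenths this barrier lies inside the span. At 0.2 kcal/mol too low, the estimate's miss is smaller than the card's mean error of 2.7 kcal/mol. At the saddle point, for C4-C8 eight of ten of the card's reactions have 2.18 Å to 2.34 Å; their median, the estimate, is 2.24 Å, and the calculation gives 2.24 Å, 0.00 Å from it; for O6-C5 eight of ten of the card's reactions have 2.32 Å to 2.65 Å; their median, the estimate, is 2.47 Å, and the calculation gives 2.54 Å, 0.07 Å from it. Which of the two forming bonds is the longer, the estimate has right: O6-C5. As judged by how far its bonds have changed, the saddle point is early.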